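The case is a single fragmentation, `N=[C:6]=[CH:4][CH2:9][O:3][CH3:7]>>[H]/N=[CH:6]\[CH:4]=[CH2:9].[O:3]=[CH2:7]`. In the reactant `N=[C:6]=[CH:4][CH2:9][O:3][CH3:7]` a cumulated unit of nitrogen, C6 and C4 ends in a terminal imine nitrogen that carries one hydrogen. C4 bears one hydrogen and is joined to the methylene carbon C9. C9 is bound to the ether oxygen O3, and O3 carries the methyl carbon C7, one of whose hydrogens is H7. The products are the conjugated imine `[H]/N=[CH:6]\[CH:4]=[CH2:9]` and formaldehyde, `[O:3]=[CH2:7]`.

Comparison of the two sides of the equation identifies the changes. H7 leaves the methyl carbon and arrives at the cumulene carbon: C7-H7 breaks and C6-H7 forms. The link between the two fragments, C9-O3, breaks. Around these three events the drawn multiple bonds shift: C7-O3 rises to a double bond, C9-C4 rises to a double bond, and C4-C6 drops to a single bond. The atoms involved, C6, C4, C9, O3, C7 and H7, close a ring of six atoms at the transition state.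

The drawing leaves several things open. How high is the barrier? Where along the path does the transition state lie? Does the cleavage of the ether link accompany the arrival of the hydrogen at C6, or are the two separated? Each of these questions needs the computed path.

Two conventions apply throughout: bond orders are Wiberg bond orders in the IAO basis, and the level is B3LYP-D3(BJ)/def2-SVP in the gas phase and the energies are given in electronic energy, unless something else is named; a barrier is counted from the minimum at the reactant end of the path.

The walk begins at the reactant end of the stretch, where the quantities of interest are the distance of H7 from C6 and the state of the two bonds that are to be given up. In the calculation, 2% into the stretch of the path in which the bonds change, the electronic energy at B3LYP-D3(BJ)/def2-SVP in the gas phase stands at 15.1 kcal/mol above the minimum at the reactant end of the path; C6-H7 is 1.90 Å long (bond order 0.05), C7-H7 is 1.10 Å long (0.91), C9-O3 is 1.53 Å long (0.89).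

The next matter is the position of the saddle point, and here the transition state lies at 41% of the stretch of the path in which the bonds change. At that place the hydrogen sits between its two carbon partners, and the ether link is the third bond to inspect: 41% into the stretch of the path in which the bonds change, the electronic energy at B3LYP-D3(BJ)/def2-SVP in the gas phase stands at 47.1 kcal/mol above the minimum at the reactant end of the path; C6-H7 is 1.36 Å long (bond order 0.44), C7-H7 is 1.35 Å long (0.47), C9-O3 is 1.89 Å long (0.44). For the two bonds to the migrating hydrogen, at the transition state, C7-H7 and C6-H7 are about equally far along. The energy at this point is the path's own barrier, a barrier of 47.1 kcal/mol in electronic energy above the minimum at the reactant end of the path at B3LYP-D3(BJ)/def2-SVP in the gas phase. A single-point evaluation on the same geometries yields a barrier of 53.5 kcal/mol in electronic energy above the minimum at the reactant end of the path at ωB97M-V/def2-TZVP//B3LYP-D3(BJ)/def2-SVP in the gas phase.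

The question of sequence concerns the ether cleavage and the new bond to hydrogen, and the computed bond orders show that along the path C9-O3 and C6-H7 change together. On the overall form of the profile, the path has a single stage.

What remains is the product end, where the separation of O3 from C9 and of H7 from its former carbon can be inspected along with the energy: 99% into the stretch of the path in which the bonds change, the electronic energy at B3LYP-D3(BJ)/def2-SVP in the gas phase stands at 21.5 kcal/mol above the minimum at the reactant end of the path; C6-H7 is 1.11 Å long (bond order 0.86), C7-H7 is 1.88 Å long (0.06), C9-O3 is 2.43 Å long (0.04).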